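A: Start with `O=C([C@H:2]1[CH:9]=[CH:8][CH2:1][S:3]1(=O)=O)C(F)(F)F` as drawn. It is a five-membered ring that holds S3, and S3 carries two oxygens. S3 is bonded to C1 on one side and to C2 on the other. C1 is a plain methylene. C2 bears one hydrogen and the trifluoroacetyl group. Between them sits the ring double bond C9-C8.

B: And the products?

A: They are `[CH2:1]=[CH:8]/[CH:9]=[CH:2]\C(=O)C(F)(F)F` and `O=[S:3]=O`. C2-S3 breaks and C1-S3 breaks. C2-C9 rises to a double bond, C8-C1 rises to a double bond, and C9-C8 drops to a single bond. The sulfur leaves with both oxygens, and a diene with the ketone at one end remains. In the transition state, the ketone's carbonyl group is s-cis to the forming C2-C9 double bond.

B: What would one say from the structures alone?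

A: The forecaster reasoned that a pericyclic loss of this kind should pass a single transition state with no intermediate. The forecaster argued that the two carbon-sulfur bonds should differ. It reasoned that the carbonyl group on C2 would conjugate with the developing pi system and take up the density left behind. It thought that the inductive pull on C2 would weaken C2-S3 in the starting ring, so C2-S3 was expected to go ahead of C1-S3. The forecaster judged that the carbon-sulfur bonds should stretch easily, and it guessed a central transition state. The forecaster thought that conjugation in the forming diene should ease the climb, yet it expected a height typical of such extrusions.

B: Then conventions, please, and after that the path.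

A: For what comes next, the bond orders are of Wiberg's kind, in the IAO basis. Also, energies are given in electronic energy at B3LYP-D3(BJ)/def2-SVP in the gas phase, unless something else is named, and a barrier is counted from the minimum at the reactant end of the path.

B: What do the two sulfur bonds look like near the top?

A: Look at both lengths and both bond orders there: 50% into the stretch of the path in which the bonds change, the electronic energy at B3LYP-D3(BJ)/def2-SVP in the gas phase stands at 16.4 kcal/mol above the minimum at the reactant end of the path; C2-S3 is 2.52 Å long (bond order 0.21), C1-S3 is 2.25 Å long (0.37).

B: Where does that leave the saddle point itself?

A: On position, the blind forecast that the transition state would be central holds: judged by how far the bond changes have come, the transition state is central.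

B: Which of the two bonds goes first?

A: The forecast that C2-S3 would change before C1-S3 along the path has the numbers leaning for it: they put C2-S3 ahead, though not by enough on every measure for a firm call.

B: Next I would look at the product end, where the sulfur dioxide should be nearly free. How do the distances stand there?

A: At the close of the stretch, 98% into the stretch of the path in which the bonds change, the electronic energy at B3LYP-D3(BJ)/def2-SVP in the gas phase stands at 4.2 kcal/mol above the minimum at the reactant end of the path; C2-S3 is 2.96 Å long (bond order 0.03), C1-S3 is 2.85 Å long (0.06).

B: Any stop on the way?

A: As to the course of the path, the blind forecast that the path would run in one stage holds: the path runs in one stage.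

B: How high is the climb?

A: The path itself has a barrier in electronic energy above the minimum at the reactant end of the path at B3LYP-D3(BJ)/def2-SVP in the gas phase that comes to 16.4 kcal/mol. Single points on the same geometries yield a barrier in electronic energy above the minimum at the reactant end of the path at ωB97M-V/def2-TZVP//B3LYP-D3(BJ)/def2-SVP in the gas phase that comes to 31.1 kcal/mol.

B: And the height set against the path's own level?

A: There the blind forecast of 32.0 kcal/mol for the barrier in electronic energy above the minimum at the reactant end of the path at B3LYP-D3(BJ)/def2-SVP in the gas phase was 15.6 kcal/mol too high.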